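In `COC/[C:6](C)=[S+:1]/[O-:4]`, C6 carries a methyl group and a methoxymethyl group, whose ether oxygen stands one methylene away from C6. C6 is doubly bonded to S1, and S1 carries O4, with a formal positive charge on S1 and a formal negative charge on O4. The three atoms C6, S1 and O4 make up a chain whose two ends are a carbon and an oxygen. The partner `C[C:3]#[C:9]Br` is an alkyne: C3 bears a methyl group, C9 bears a bromine atom, and the triple bond C3-C9 joins them. Its two ends differ by those substituents. Two pairings of the four ends exist, and the step discussed here is the one drawn in `COC[C@@:6]1(C)[S:1][O:4][C:3](C)=[C:9]1Br`: C6 joins C9, the carbon with the bromine, and O4 joins C3, the carbon with the methyl group. Two bonds form, C6-C9 and O4-C3. C6-S1 drops to a single bond, and the drawn product carries no formal charges. The ring of the product holds C6, S1, O4, C3 and C9, five atoms, with sulfur and oxygen as neighbours and a double bond between the two former alkyne carbons. C6 now has four different substituents, namely the methyl group, the methoxymethyl group, S1 and C9, and it is drawn with a defined configuration. At the saddle point the reacting atoms form a ring of five atoms. How high is the barrier to this ring closure?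

Energies are electronic, at B3LYP-D3(BJ)/def2-SVP; the barrier is counted from the complex of the two partners; each number in a solvent rests on single points at the gas-phase geometries and is set against the gas phase; 0.5 kcal/mol or less counts as about the same. In the calculation this addition has a barrier of 20.1 kcal/mol in the gas phase. The bromine atom on C9 and the methyl group on C3 are carried through the step unchanged as drawn. In the conductor-like model acetonitrile raises the barrier by 1.9 kcal/mol and toluene raises it by 1.0 kcal/mol. The methoxymethyl group on C6 stands outside the ring of the drawn product. In SMD acetonitrile raises the barrier by 1.1 kcal/mol and toluene raises it by 0.4 kcal/mol: the second counts as about the same as in the gas phase. The two continuum models part most for acetonitrile: SMD gives a barrier 0.8 kcal/mol lower than the conductor-like model. By charge is meant the IAO charge. The labelled atoms are C6, S1 and O4 of the three-atom chain and C3 and C9 of the alkyne as drawn: C6-C9 and O4-C3 form, C6-S1 drops to a single bond, and C9-C3 drops to a double bond. At the transition state the labelled atoms bear 0.27 e less charge, signs aside, than at the reactant end of the path. In every 100 steps computed alike whose labelled atoms bear over 0.10 e less charge, signs aside, at the transition state, acetonitrile in the conductor-like model lowers the barrier in 31, raises it in 34 and leaves it about the same in 35: this step belongs to the 34 with the higher barrier; in SMD acetonitrile raises this step's barrier.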